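Start with what sits on the reacting atoms in `O=c1o[cH:7][c:4](-c2ccccc2)[cH:9][cH:2]1.CO[C:1]#[CH:3]>>CO[C:1]1=[CH:3][C@@H:2]2C(=O)O[C@H:7]1[C:4](c1ccccc1)=[CH:9]2`. On the ring, C7 carries a hydrogen and is bonded to the ring oxygen, C2 carries a hydrogen and is bonded to the carbonyl carbon, and the phenyl group sits on C4, next to C7. On the alkyne, C1 bears the methoxy group and C3 bears a hydrogen. Two bonds form, C2-C3 and C7-C1. C9-C4 rises to a double bond, C1-C3 drops from a triple to a double bond, and C2-C9 and C4-C7 each drop to a single bond.

The step drawn here, read from left to right, is a Diels-Alder reaction of a 2-pyrone with an alkyne.

The forecaster reasoned that the ring was poor in electrons and that the methoxy group made the alkyne rich in them. That match should lower the barrier compared with an unactivated alkyne. The forecaster judged the orientation to be the less favourable of the two. The phenyl group on C4 should get in the way of the forming C7-C1 bond. An alkyne should also be sluggish, since the linear partner must bend. The barrier would come from weighing the activation against the mismatch. For the overall energy, the forecaster reasoned that trading two pi bonds for two sigma bonds would pay well. It reasoned that losing the stabilization of the pyrone ring and forming the bridged ester would give some of that back. The step should still release energy overall.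

Turning to numbers, unless something else is named, an energy here is an electronic energy at ωB97M-V/def2-TZVP on geometries from B3LYP-D3(BJ)/def2-SVP in the gas phase, and a barrier is counted from the separated molecules. The calculation has a barrier in electronic energy above the separated molecules at ωB97M-V/def2-TZVP//B3LYP-D3(BJ)/def2-SVP in the gas phase that comes to 20.2 kcal/mol. The blind forecast of 28.0 kcal/mol for the barrier in electronic energy above the separated molecules at ωB97M-V/def2-TZVP//B3LYP-D3(BJ)/def2-SVP in the gas phase was 7.8 kcal/mol too high.

Zero-point energy comes next, with a barrier in electronic energy with zero-point energy above the separated molecules at ωB97M-V/def2-TZVP//B3LYP-D3(BJ)/def2-SVP in the gas phase that comes to 21.0 kcal/mol. The enthalpy of activation is the heat that has to go in to take the separated molecules up to the saddle point, with zero-point and thermal motion counted in. Here the step shows a barrier in enthalpy above the separated molecules at ωB97M-V/def2-TZVP//B3LYP-D3(BJ)/def2-SVP in the gas phase that comes to 20.5 kcal/mol. Going from electronic energy to enthalpy at B3LYP-D3(BJ)/def2-SVP in the gas phase moves the barrier, counted from the separated molecules, by 0.3 kcal/mol, which counts as about the same.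

Free energy is the next kind to look at, and the harmonic treatment gives a barrier in free energy (harmonic, 1 atm) above the separated molecules at ωB97M-V/def2-TZVP//B3LYP-D3(BJ)/def2-SVP in the gas phase that comes to 33.9 kcal/mol. Going from electronic energy to free energy (harmonic, 1 atm) at B3LYP-D3(BJ)/def2-SVP in the gas phase raises the barrier, counted from the separated molecules, by 13.7 kcal/mol. Treating the low modes differently leads to a barrier in free energy (low modes after Grimme, 1 atm) above the separated molecules at ωB97M-V/def2-TZVP//B3LYP-D3(BJ)/def2-SVP in the gas phase that comes to 34.4 kcal/mol. The change of standard state leaves a barrier in free energy (harmonic, 1 M) above the separated molecules at ωB97M-V/def2-TZVP//B3LYP-D3(BJ)/def2-SVP in the gas phase that comes to 32.0 kcal/mol. Both changes in one treatment give a barrier in free energy (low modes after Grimme, 1 M) above the separated molecules at ωB97M-V/def2-TZVP//B3LYP-D3(BJ)/def2-SVP in the gas phase that comes to 32.5 kcal/mol.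

The step leads to `COC1=C[C@H]2C=C(c3ccccc3)[C@@H]1OC2=O`. The path ends on a -44.7 kcal/mol reaction energy in electronic energy between the minima at the two ends of the path at ωB97M-V/def2-TZVP//B3LYP-D3(BJ)/def2-SVP in the gas phase. The geometry level gives a -40.2 kcal/mol reaction energy in electronic energy between the minima at the two ends of the path at B3LYP-D3(BJ)/def2-SVP in the gas phase. The separated molecules give a -51.4 kcal/mol reaction energy in electronic energy between the separate, relaxed molecules of the two sides at ωB97M-V/def2-TZVP//B3LYP-D3(BJ)/def2-SVP in the gas phase. The blind forecast of -20.0 kcal/mol for the reaction energy in electronic energy between the separate, relaxed molecules of the two sides at ωB97M-V/def2-TZVP//B3LYP-D3(BJ)/def2-SVP in the gas phase was 31.4 kcal/mol too high.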